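A: The forecaster's first thought on seeing `CC(C)C(O)(O)C#N` was that the carbon bearing two hydroxyl groups would expel its isopropyl group as an alkane. The products as drawn are `N#CC(=O)O` and `CCC`.

B: Give me the atoms.

A: With labels the reactant is `C[CH:1](C)[C:3](O)(C#N)[OH:9]`. H9 sits on O9, O9 sits on C3, and C3 is joined to C1, the central carbon of the isopropyl group. H9-O9 breaks, C1-C3 breaks, and C1-H9 forms. C3-O9 rises to a double bond in the acid.

B: Then the reacting atoms are C1, C3, O9 and H9. How did the forecaster get from that ring to an energy?

A: The forecaster reasoned that a hydrogen bridging a carbon and an oxygen that stand so close in the skeleton would have poor overlap while in flight. It reasoned that the cost should therefore lie above that of hydrogen shifts through wider rings.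

B: Did it see anything pulling the other way?

A: Two things. The forecaster argued that the secondary centre at C1 should make the departing bond weaker, and that the two methyl groups would steady whatever character builds up on C1. The forecaster also thought that the cyano group and the second hydroxyl group on C3 would help the emerging carbonyl group. It concluded that these features should take something off the cost.

B: And where on the path did it put the saddle point?

A: The forecaster judged that the two sides of the reaction would lie close in energy, and it inferred that the transition state should be central. For the hydrogen it expected a stretched bond to O9 and a new bond to C1 still longer than its final value.

B: Good. Start with geometry, then. Where does the hydrogen begin and end?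

A: The optimised path has H9-O9 measuring 0.97 Å at the reactant end of the path. On the far side it has C1-H9 measuring 1.10 Å at the product end of the path.

B: And at the saddle point, on the carbon side?

A: There the structure has C1-H9 measuring 1.38 Å at the transition state. The forecast of 1.45 Å for C1-H9 was 0.07 Å too long, which counts as a hit.

B: The oxygen side?

A: The same structure shows H9-O9 measuring 1.31 Å. On that distance, the forecast of 1.25 Å for H9-O9 was 0.06 Å too short, which counts as a hit.

B: What about the carbon-carbon bond that has to go?

A: It starts with C1-C3 measuring 1.55 Å at the reactant end of the path, and the saddle point has C1-C3 measuring 2.08 Å at the transition state.

B: Lengths alone do not tell me how far each bond has come. Are there bond orders?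

A: Yes, with a convention: by bond order is meant the Wiberg bond order in the IAO basis, by charge the IAO charge, at B3LYP-D3(BJ)/def2-SVP. For the new bond, C1-H9 has covered 32% of the way to its product bond order at the transition state. For the bond to oxygen, H9-O9 has covered 68% of the way to its product bond order.

B: And the skeleton bond?

A: In the calculation, C1-C3 has covered 57% of the way to its product bond order. Meanwhile the saddle point carries a C3-O9 bond order of 1.18.

B: What is the average over the three?

A: Over them, the three forming and breaking bonds have made 52% of their change in bond order on average. Concerning the place of the saddle point, the blind forecast that the transition state would be central holds: this is a central transition state.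

B: Does anything happen to the charge on C1 along the way?

A: The calculation has C1 with a charge of -0.09 e at the reactant end of the path and C1 with a charge of -0.25 e at the transition state.

B: Does the path show separate phases?

A: Along the path the bonds change in one stage.

B: Now energies. Under which convention?

A: Here energies are given in electronic energy at M06-2X/def2-TZVP//B3LYP-D3(BJ)/def2-SVP in the gas phase, unless something else is named, and a barrier is counted from the minimum at the reactant end of the path. Between the ends, the computed path has a 5.3 kcal/mol reaction energy in electronic energy between the minima at the two ends of the path at M06-2X/def2-TZVP//B3LYP-D3(BJ)/def2-SVP in the gas phase. At this level, that is more uphill than the forecaster's guess that the two sides would lie close in energy.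

B: And how high is the four-membered ring of reacting atoms at the top? Give me the other levels too, if you have them.

A: On the geometry level itself one finds a barrier in electronic energy above the minimum at the reactant end of the path at B3LYP-D3(BJ)/def2-SVP in the gas phase that comes to 78.6 kcal/mol. A second single-point level yields a barrier in electronic energy above the minimum at the reactant end of the path at ωB97M-V/def2-TZVP//B3LYP-D3(BJ)/def2-SVP in the gas phase that comes to 83.8 kcal/mol. The reference level has a barrier in electronic energy above the minimum at the reactant end of the path at M06-2X/def2-TZVP//B3LYP-D3(BJ)/def2-SVP in the gas phase that comes to 84.2 kcal/mol.

B: And against that last value?

A: The blind forecast of 68.0 kcal/mol for the barrier in electronic energy above the minimum at the reactant end of the path at M06-2X/def2-TZVP//B3LYP-D3(BJ)/def2-SVP in the gas phase was 16.2 kcal/mol too low.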